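The ethyl group on nitrogen, the cyano group and the sulfonamide on the far ring stay the same on both sides of this step. I set the structure down. `N(S(=O)(c1ccc(c(c1)C#N)[O:10][c:3]1[c:4](-[c:5]2[c:6](nn([c:9]2[CH3:2])CC)[CH3:8])[cH:7]ccc1)=O)c1sncn1` I look for the moving part and find it at C5-C4, the bond from the pyrazole ring to the benzene ring. No bond forms or breaks: this is a turn around the bond linking two aromatic rings, by way of the flat form. I check what sits beside that bond. Around C5-C4, C3 bears an ether oxygen, C7 bears a hydrogen, C6 bears a methyl group and C9 bears a methyl group. The far ring hangs from O10, and its sulfonamide nitrogen leads on to a thiadiazole ring. I keep those neighbours in mind and turn to the forecast.

The forecaster saw a biaryl axis with ortho groups on C6, C9 and C3, and took the start to lie near perpendicular. Overlap between the rings seemed too weak to compete with methyl contacts on both sides, though the aryloxy group was thought able to lean against a methyl group and gain a weak contact with its ring. In the flat form, the methyl group on C6 was judged to meet the hydrogen on C7 in a moderate clash, while the methyl group on C9 pressed hard against O10, held in place by the ethyl group on nitrogen. The forecaster looked for relief in the wider outer angles of the pyrazole ring, in oxygen being smaller than a methyl group, and in the aryloxy ring swinging away while the central bond bent and lengthened. The barrier was therefore placed well below that of a truly locked biaryl axis, yet the simultaneous contacts still seemed costly.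

Now I open the calculation. The source of the structures and energies is a neural network potential, OrbMol v2. What does the turn look like? In the form it leaves the twist of one ring against the other is about 50°, at the saddle point 1°, in the form it reaches about 55°. The forecast of 80° for the twist at the start was about 30° too wide. I note that verdict and picture the passage. In the flat form C6 lines up with C7, and C9 with C3. Only this passage was computed, not the one that brings C6 past C3. What do the methyl groups touch on the way through? On the edge where C6 faces C7, the closest contact at the saddle point is H8···H7 at 2.01 Å. Where C9 passes C3, H2···O10 closes to 2.31 Å in the transition state. What about the bond itself? C5-C4 stands at 1.49 Å at the saddle, against 1.47 Å in the form it leaves and 1.47 Å in the form it reaches. And the ring angle? The angle C5-C4-C7 reads 120° in the transition structure, against 121° in the form it leaves and 121° in the form it reaches. I also read the dihedral. The torsion angle C6-C5-C4-C3 measures 179° in the transition structure. I turn to the source once again. The potential was built to copy ωB97M-V with def2-TZVPD. Now I want the energies. Counting starts at the first minimum, with gas-phase electronic energy, save where noted. I read a saddle point 11.1 kcal/mol above the start in electronic energy. The barrier rests on one starting conformer. Adding heat and motion, I get 13.3 kcal/mol as the free energy of activation at 298 K (low modes after Grimme). Now I compare the ends of the step. End minus start is 0.9 kcal/mol in electronic energy, too little to call one the lower. In free energy at 298 K, the end minus the start is 0.6 kcal/mol. Last comes the verdict. The guess of 14.0 kcal/mol for the barrier in electronic energy lay 2.9 kcal/mol too high.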